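Which bonds are made and broken in `O=[C:2]1[CH:5]=[CH:8][C@@:1]1(F)c1ccco1>>O=[C:2]=[CH:5]/[CH:8]=[C:1](\F)c1ccco1`, and what does each side of this step carry at its reacting atoms?

The step drawn here, read from left to right, is an electrocyclic ring opening of a cyclobutenone to a vinylketene.

C2-C1 is the one bond that has to be broken, and no bond has to be made between two atoms that are unbonded in the reactant. C2-C5 rises to a double bond, C8-C1 rises to a double bond, and C5-C8 drops to a single bond.

The reactant has a four-membered ring of carbon atoms, C1, C2, C5 and C8. C2 is the ring carbonyl carbon, doubly bonded to oxygen. C5 and C8 each bear one hydrogen. C1 is the saturated ring carbon: it bears a fluorine and a furan ring, joined through the furan carbon next to the furan oxygen, and it is drawn as a stereocentre.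

The product is an open chain running from the ketene oxygen through C2, C5 and C8 to C1. C2 bears only its oxygen and C5, while C5 and C8 still bear one hydrogen each. At the chain end, C1 bears the fluorine and the furan ring on a double bond drawn with the fluorine on the same side as C5.

Reaction energies are differences between the minima at the two ends of the path; the two levels differ in how the energy is computed, not in the structures: the geometries are those of B3LYP-D3(BJ)/def2-SVP; the energies are electronic, in the gas phase.

For this step the calculation gives a reaction energy of -14.9 kcal/mol at B3LYP-D3(BJ)/def2-SVP and of -15.2 kcal/mol at B3LYP-D3(BJ)/def2-TZVP; the shift is -0.3 kcal/mol.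

Within the class, over 127 counted steps, the median shift is -1.7 kcal/mol and eight of ten fall between -2.2 kcal/mol and -1.0 kcal/mol; among those counted, this step lies over that span.

On a further step of the class, take 1.7 kcal/mol off the value at B3LYP-D3(BJ)/def2-SVP, and the result estimates that step's reaction energy at B3LYP-D3(BJ)/def2-TZVP, allowing 0.7 kcal/mol, as far as that span reaches from the median; the margin is on the shift between the two levels alone, not on how accurate either level is.

This step by the rule: -14.9 kcal/mol less 1.7 kcal/mol comes to -16.6 kcal/mol, where B3LYP-D3(BJ)/def2-TZVP gives -15.2 kcal/mol, a gap of 1.4 kcal/mol, outside the margin.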